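`CO[C:3]1=[CH:4][C:8](C)(C)[S:1][CH:2]=[CH:5]1`

In the reaction as drawn, two methyl groups sit on C8, a methoxy group sits on C3, and C2, C4 and C5 each carry one hydrogen: `CO[C:3]1=[CH:4][C:8](C)(C)[S:1][CH:2]=[CH:5]1>>CO/[C:3]([CH:4]=[C:8](C)C)=[CH:5]/[CH:2]=[S:1]`. The step drawn here, read from left to right, is a six-electron ring opening of a 2H-thiopyran, in which the bond from sulfur to the saturated ring carbon breaks, to an open-chain thiocarbonyl compound with a cis middle double bond.

The reactant is a six-membered ring made up of S1, C2, C5, C3, C4 and C8. Its two double bonds are C5-C2 and C4-C3, joined through the single bond C3-C5, and the ring is closed at sulfur by single bonds to C2 and C8. The drawing shows one bond gone, S1-C8, and no new bond between atoms that were apart in the reactant. The product is a chain in which the labelled atoms run S1, C2, C5, C3, C4, C8. Sulfur is bonded there to C2 alone: S1-C2 rises to a double bond, and C2 is the thiocarbonyl carbon. C5-C2 drops to a single bond. C3-C5 rises to a double bond, and this is the middle double bond of the chain. C4-C3 drops to a single bond. C8-C4 rises to a double bond, which makes C8 the far end of the labelled chain, with three bonded neighbours where the reactant has four.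

Only the level of the energy changes: the geometries are those of B3LYP-D3(BJ)/def2-SVP; the energies are electronic, in the gas phase; a reaction energy is the difference between the reactant and the product, each at its lowest located minimum. This step's reaction energy reads 7.3 kcal/mol at B3LYP/def2-SVP and 10.0 kcal/mol at B3LYP-D3(BJ)/def2-SVP: a shift of +2.7 kcal/mol. Over 290 counted steps of this class, the shift has its median at +2.7 kcal/mol; +1.4 kcal/mol to +4.0 kcal/mol holds eight of ten; among those counted, this step lies inside that span. As to a further step of the class, add 2.7 kcal/mol to its reaction energy at B3LYP/def2-SVP to estimate the one at B3LYP-D3(BJ)/def2-SVP, with a margin of 1.3 kcal/mol (how far the span above reaches from its median); the margin is on the shift between the two levels alone, not on how accurate either level is. Worked on this step, 7.3 kcal/mol plus 2.7 kcal/mol makes 10.0 kcal/mol: the value at B3LYP-D3(BJ)/def2-SVP, to the tenth.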